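`C[C:1]#[N+:9][N-:4]c1ccccc1.[CH:7]#[CH:5]`

A: How high is the barrier of this step, and how far does the number differ from one level of theory to another?

B: Let us begin with the bonds. Two have to be made, C1-C7 and N4-C5, in this reaction: `C[C:1]#[N+:9][N-:4]c1ccccc1.[CH:7]#[CH:5]>>C[c:1]1[n:9][n:4](-c2ccccc2)[cH:5][cH:7]1`. None has to break: every pair of atoms joined on the left stays joined on the right. On the left, C1 carries the methyl group and a triple bond to N9, N9 is bonded to N4, and N4 carries the phenyl ring. N9 bears the formal positive charge and N4 the negative one. The other molecule is two carbons, C7 and C5, joined by a triple bond. On the right, C1, N9, N4, C5 and C7 make up a five-membered ring, with the methyl group on C1 and the phenyl ring on N4. C1-N9 and C7-C5, drawn triple on the left, are ring bonds there.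

As drawn, from left to right, this step is a 1,3-dipolar cycloaddition of a nitrile imine to an alkyne.

The saddle point and the minima on both sides were optimised at B3LYP-D3(BJ)/def2-SVP, and every other level here is a single point on those geometries. So two questions are open. How high does the saddle point stand on its own level? And what number does each other level assign to those same structures?

The setting, unless another is named: electronic energy, B3LYP-D3(BJ)/def2-SVP, the gas phase, with a barrier measured from the separated molecules. On this footing the calculation finds a barrier of 3.7 kcal/mol at B3LYP-D3(BJ)/def2-SVP in the gas phase, in electronic energy, above the separated molecules. A first single point yields a barrier of 8.7 kcal/mol at B3LYP/def2-SVP//B3LYP-D3(BJ)/def2-SVP in the gas phase, in electronic energy, above the separated molecules. The second brings a barrier of 5.8 kcal/mol at M06-2X/6-31G(d)//B3LYP-D3(BJ)/def2-SVP in the gas phase, in electronic energy, above the separated molecules. The third brings a barrier of 8.1 kcal/mol at ωB97X-D/def2-TZVP//B3LYP-D3(BJ)/def2-SVP in the gas phase, in electronic energy, above the separated molecules.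

What about the two ends of the path? The optimising level places them at a -108.9 kcal/mol reaction energy at B3LYP-D3(BJ)/def2-SVP in the gas phase, in electronic energy, between the separate, relaxed molecules of the two sides. The first single point has a -103.5 kcal/mol reaction energy at B3LYP/def2-SVP//B3LYP-D3(BJ)/def2-SVP in the gas phase, in electronic energy, between the separate, relaxed molecules of the two sides. The second has a -114.7 kcal/mol reaction energy at M06-2X/6-31G(d)//B3LYP-D3(BJ)/def2-SVP in the gas phase, in electronic energy, between the separate, relaxed molecules of the two sides. The third has a -110.2 kcal/mol reaction energy at ωB97X-D/def2-TZVP//B3LYP-D3(BJ)/def2-SVP in the gas phase, in electronic energy, between the separate, relaxed molecules of the two sides.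

Now return to the barrier and take the differences in the same order. For the dispersion term, at B3LYP-D3(BJ)/def2-SVP, in electronic energy, the D3(BJ) dispersion term lowers the barrier, counted from the separated molecules, by 5.0 kcal/mol. For the second single point, set against B3LYP-D3(BJ)/def2-SVP, M06-2X/6-31G(d)//B3LYP-D3(BJ)/def2-SVP raises the barrier, counted from the separated molecules, by 2.1 kcal/mol; both barriers are in electronic energy in the gas phase. For the third, set against B3LYP-D3(BJ)/def2-SVP, ωB97X-D/def2-TZVP//B3LYP-D3(BJ)/def2-SVP raises the barrier, counted from the separated molecules, by 4.4 kcal/mol; both barriers are in electronic energy in the gas phase.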